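Student: Looking only at the two drawn molecules, how high a barrier and what sort of transition state would somebody foresee, and what does the calculation give?

Tutor: The forecaster thought at once of a cycloaddition in which both new bonds are made in one transition state. Before I retell the rest, let me name the players: partner A is `C[Si](C)(C)[CH:2]=[N+:6]=[N-:8]`, which bears C2, N6 and N8, and partner B is `C[C:1]1=[CH:7]C(=O)OC1=O`, which bears C1 and C7. As drawn, C2 carries the trimethylsilyl group and one hydrogen, N6 is the middle nitrogen and N8 the terminal one. C1 carries the methyl group, and C7 carries a hydrogen. In the product, `C[C@:1]12C(=O)OC(=O)[C@H:7]1[N:8]=[N:6][C@@H:2]2[Si](C)(C)C`, C2-C1 forms and N8-C7 forms, so a new ring of five atoms is fused onto the anhydride ring.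

Now the reasoning. The forecaster argued that the two carbonyl groups leave the alkene poor in electrons, and it reasoned that this should bring the barrier down. It expected the filled orbital centred on C2 to interact well with the empty orbital of the conjugated carbonyl system. Against this, the forecaster judged C1 to be the less electrophilic and the less accessible end of the alkene. It thought that the silyl group would also get in the way and would dampen the nucleophilic character of C2. The forecaster assumed as well that bringing two molecules together would add an entropic cost to the free energy. On geometry, it expected the contact from C2 to C1 to be the shorter of the two. The forecaster reasoned that the bond from nitrogen to carbon should develop later. With both distances expected to stand well above their final values, the transition state should lie early on the path.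

Turn now to the optimised saddle point, where the reacting atoms form a ring of five. Its carbon-carbon contact appears as C2-C1 measuring 2.13 Å at the transition state. The forecast of 2.30 Å for C2-C1 was 0.17 Å too long. The other contact shows up as N8-C7 measuring 2.22 Å. On that distance, the forecast of 2.52 Å for N8-C7 was 0.30 Å too long.

How far have the bonds come? A word on definitions: the bond orders are of Wiberg's kind, in the IAO basis and the charges are IAO charges, at B3LYP-D3(BJ)/def2-SVP. By that count, C2-C1 stands at 46% of its change in bond order at the transition state, and N8-C7 stands at 34% of its change in bond order. The electrons have moved too: partner A has given up 0.24 e of charge at the transition state. As for the place of the saddle point on the path, the blind forecast that the transition state would be early holds: this is an early transition state.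

That leaves the energy, and here a convention is needed: what follows is free energy (low modes after Grimme, 1 atm) at PBE0-D3(BJ)/def2-TZVP on geometries from B3LYP-D3(BJ)/def2-SVP in the gas phase wherever nothing else is named, with each barrier counted from the separated molecules. The climb comes out as a 27.7 kcal/mol barrier in free energy (low modes after Grimme, 1 atm) above the separated molecules at PBE0-D3(BJ)/def2-TZVP//B3LYP-D3(BJ)/def2-SVP in the gas phase. The blind forecast of 23.0 kcal/mol for the barrier in free energy (low modes after Grimme, 1 atm) above the separated molecules at PBE0-D3(BJ)/def2-TZVP//B3LYP-D3(BJ)/def2-SVP in the gas phase was 4.7 kcal/mol too low.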